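Notes to self on the methyl shift `C=C(C)[N@@H+:7]([O-:8])[CH3:9]>>C=C(C)[NH:7][O:8][CH3:9]`. What the forecaster could see: the two drawn structures, the list of bonds that change, the level and the medium. What it could not see: any number from the calculation.

Reading the structures myself. In the reactant `C=C(C)[N@H+:7]([CH3:9])[O-:8]`, N7 carries a formal positive charge and holds a hydrogen, the isopropenyl group, the methyl carbon C9 and O8, which carries the formal negative charge. In the product `C=C(C)[NH:7][O:8][CH3:9]`, both formal charges are gone and the methyl group sits on O8. So C9-N7 breaks and C9-O8 forms. N7 and O8 stay bonded to each other on both sides, so the three reacting atoms make a three-membered ring at the saddle point.

Now the forecast. The forecaster reasoned that the charge-separated reactant would be costly in the gas phase and that the neutral product would sit well below it. It reasoned that a saturated carbon partly bonded to two electronegative atoms at once in a three-centre arrangement should be expensive. The forecaster held that such a shift between neighbouring heteroatoms is symmetry-disfavoured, so it expected a barrier above those of ordinary polar reactions. It also expected the driving force and the negatively charged oxygen to take something off that barrier. For the geometry, the forecaster pictured the methyl carbon roughly between N7 and O8, with both partial bonds expected to be stretched beyond normal single-bond lengths. It reasoned that oxygen is the smaller atom and that the step releases energy, so the forming bond should be a little shorter than the breaking one, though it was mistaken to count the energy release as a reason, since by Hammond's postulate that favours a longer forming bond. On position, the forecaster thought the energy release would pull the transition state toward the reactant, but it judged that the three-centre geometry would keep it central.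

Then the calculation, geometry before energy. The saddle point has C9-O8 at 1.92 Å and C9-N7 at 1.83 Å at the transition state. The guess that the forming bond would be shorter than the breaking one does not hold. A convention to fix for what comes next: charges are IAO charges and bond orders are Wiberg bond orders in the IAO basis, at B3LYP-D3(BJ)/def2-SVP on the data set's geometries. The calculation gives a bond order of 0.40 for C9-O8 at the transition state and a bond order of 0.48 for C9-N7. On how much of its change each bond has made: C9-O8 has made 37% of its change in bond order, and C9-N7 has made 49% of its change in bond order. For the pair, on average the two forming and breaking bonds stand at 43% of their change in bond order, and the calculation gives a synchronicity of 0.86 at the transition state. The charges come out as N7 with a charge of -0.06 e at the transition state, C9 with a charge of -0.15 e and O8 with a charge of -0.55 e.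

For the energies, the convention: barriers are counted from the reactant as the data set optimised it on its own; unless something else is named they are given in electronic energy, in the gas phase, at B3LYP-D3/TZVP. The energies are the RGD1 data set's own, at B3LYP-D3/TZVP; the set assigned the saddle point to this reaction with a trained classifier and reports no path followed from it at a DFT level; bond orders and charges are ours, at B3LYP-D3(BJ)/def2-SVP on the data set's geometries. The calculation gives a 55.0 kcal/mol barrier in electronic energy at B3LYP-D3/TZVP in the gas phase (above the reactant as the data set optimised it on its own). Between the two sides it gives a reaction energy of -17.1 kcal/mol in electronic energy at B3LYP-D3/TZVP in the gas phase (between the molecules of the two sides, each as the data set optimised it on its own). For the way back it gives a reverse barrier of 72.1 kcal/mol in electronic energy at B3LYP-D3/TZVP in the gas phase (above the product as the data set optimised it on its own).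

Verdicts, item by item. On the forming bond: the blind forecast of 1.98 Å for C9-O8 at the transition state came out 0.06 Å too long, which counts as a hit. On the breaking bond: the forecast of 2.05 Å for C9-N7 came out 0.22 Å too long. On where the saddle point stands: the blind forecast that the transition state would be central holds: the saddle point is central. On the barrier: the blind forecast of 34.0 kcal/mol for the barrier in electronic energy at B3LYP-D3/TZVP in the gas phase (above the reactant as the data set optimised it on its own) came out 21.0 kcal/mol too low.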